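The bonds to be made and broken lie between the named atoms of `CC(C)[CH-:1][N+:3](C)(C)[CH2:4][CH3:7]>>[CH2:7]=[CH2:4].CC(C)[CH2:1][N:3](C)C`. As drawn, from left to right, this step is an alpha',beta elimination of a free ammonium ylide over five centres, the ylide carbon taking the beta hydrogen, giving an alkene and a tertiary amine. The left side holds one molecule, `[CH3:7][CH2:4][N+:3](C)(C)[CH-:1]C(C)C`, with a formal positive charge on N3 and a formal negative charge on C1. C1 bears an isopropyl group and one hydrogen, N3 bears two methyl groups, and the ethyl group on N3 is made up of C4, attached to the nitrogen, and C7, its methyl end, which carries H7. The right side holds two molecules: ethene, `[CH2:7]=[CH2:4]`, built from C4 and C7, and the tertiary amine `CC(C)[CH2:1][N:3](C)C`, which contains N3 and C1. H7-C1 is the new bond on the product side, and it makes C1 a methylene carbon carrying the isopropyl group. H7-C7 is lost from the methyl end, and C4-N3 breaks, which parts the two carbons of the ethyl group from the nitrogen. C7-C4 rises to a double bond. Both products are neutral, with neither formal charge left on N3 or C1.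

Everything here is at B3LYP-D3(BJ)/def2-SVP in the gas phase, the geometries and harmonic frequencies too; for both reaction energies the reactant side's energy is taken off the product side's: a difference between the separate, relaxed molecules of the two sides; throughout this class one molecule becomes two. In electronic energy the reaction energy is -41.7 kcal/mol, with zero-point energy -44.9 kcal/mol: this step's correction comes to -3.2 kcal/mol. Every vibration keeps some energy even at absolute zero, its zero-point energy; two molecules made from one have fewer vibrations together than the one had. Over 8,144 computed steps of every class in which one molecule becomes two (up to 24 non-hydrogen atoms), the median of the corrections is -3.8 kcal/mol and four in five fall between -5.0 kcal/mol and -2.4 kcal/mol; without a class to go by, the estimate is the electronic reaction energy less 3.8 kcal/mol, give or take 1.4 kcal/mol. Set apart as this class, 34 counted steps show a median correction of -3.4 kcal/mol, with -3.7 kcal/mol to -3.0 kcal/mol for four in five; this step lies inside that range. On a further step of the class the estimate of the reaction energy with zero-point energy is its electronic reaction energy less 3.4 kcal/mol, give or take 0.4 kcal/mol (how far that range reaches from its median); a margin here is on the correction alone, not on the reaction energy's own accuracy. For this step the coarser estimate is -45.5 kcal/mol, the computed value -44.9 kcal/mol: 0.6 kcal/mol away, inside the coarser rule's margin of 1.4 kcal/mol. With the class known, -41.7 kcal/mol less 3.4 kcal/mol comes to -45.1 kcal/mol, which leaves 0.2 kcal/mol to the computed -44.9 kcal/mol, inside the class's margin of 0.4 kcal/mol; on this step the class's rule is the closer of the two.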